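`F/[CH:3]=[CH:9]/[CH:5]=[CH2:6].CC(C)[CH:8]=[O:1]>>CC(C)[C@@H:8]1[CH2:6][CH:5]=[CH:9][C@@H:3](F)[O:1]1`

`[CH2:6]=[CH:5][CH:9]=[CH2:3].CC(C)[CH:8]=[O:1]>>CC(C)[C@H:8]1[CH2:6][CH:5]=[CH:9][CH2:3][O:1]1`

The two reactions drawn here belong to one class: read from left to right, each is a hetero-Diels-Alder reaction of a diene with a heterodienophile.

Same in the fluoro member and the hydrogen member: the partner is isobutyraldehyde, with an isopropyl group on the carbonyl carbon C8 and O1 as the carbonyl oxygen. Each reaction pairs it with a four-carbon diene whose chain runs C3, C9, C5, C6. Two bonds form in both reactions: C6-C8 and C3-O1. The two ends of the diene thus bond to the carbon and the oxygen of the aldehyde. C8-O1 drops to a single bond. C6-C5 and C9-C3 each drop to a single bond, and C5-C9 rises to a double bond. No bond breaks outright. In the hydrogen member the diene is plain butadiene, and C3 is a methylene end. In the fluoro member a fluorine replaces one hydrogen on C3, and that is the one change. The changed group therefore sits directly on a reacting atom, the carbon that gains the new bond to O1. Each product is a ring of six atoms, O1, C3, C9, C5, C6 and C8, with its double bond at C5-C9 and the isopropyl group on C8. The hydrogen member's product has a methylene at C3. The fluoro member's product has fluorine on C3, the ring carbon bonded to O1.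

The zero of both barriers is the separated molecules; one set of geometries, from B3LYP-D3(BJ)/def2-SVP, serves both levels; which barrier is the lower is said only for gaps over 1.0 kcal/mol; the barriers are given in electronic energy, in the gas phase.

At B3LYP-D3(BJ)/def2-SVP the calculation gives 19.3 kcal/mol for the fluoro member and 22.8 kcal/mol for the hydrogen member, a gap of 3.5 kcal/mol with the fluoro member as the lower.

At ωB97M-V/def2-TZVP one finds a barrier of 24.2 kcal/mol for the fluoro member and of 27.9 kcal/mol for the hydrogen member, a gap of 3.7 kcal/mol with the fluoro member as the lower.

The fluoro member's barrier moves by +4.9 kcal/mol from B3LYP-D3(BJ)/def2-SVP to ωB97M-V/def2-TZVP, the hydrogen member's by +5.1 kcal/mol; with its sign, as the hydrogen member's barrier less the fluoro member's, the gap reads +3.5 kcal/mol and then +3.7 kcal/mol: a move of 0.2 kcal/mol.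

Taking the counted pairs of the class together, 509 pairs of 516 reactions, a single barrier moves by a median of 5.1 kcal/mol, the gap of a pair by a median of 0.5 kcal/mol, signs left aside; eight of ten gaps stay within 0.9 kcal/mol; counted over the 357 pairs whose gap is called at B3LYP-D3(BJ)/def2-SVP: the same order at ωB97M-V/def2-TZVP in 331, the other order in 1, too close to call in 25; this pair is among those counted.

Turning to a further pair of the class, the gap at ωB97M-V/def2-TZVP is estimated as the gap at B3LYP-D3(BJ)/def2-SVP, plus or minus 0.9 kcal/mol in eight cases of ten; the barriers themselves move at least twice as far: 5.1 kcal/mol in the median against 0.5 kcal/mol; the 0.9 kcal/mol comes from the spread of the gaps' moves and says nothing of the error of either level.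

For this pair the gap's move is 0.2 kcal/mol: within the 0.9 kcal/mol that covers eight cases of ten; the pair's order holds: the fluoro member has the lower barrier at B3LYP-D3(BJ)/def2-SVP and at ωB97M-V/def2-TZVP.

How often such an estimate holds was counted on some computed cases of the class; for further cases it may hold less often.

Each member's transition state is the exo one; the endo paths are not compared here.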